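What can be trusted before any number arrives? Start with the drawing, which is the one thing here that needs no calculation. The reaction as drawn is `CC/[CH:2]=[CH:4]/[CH:1]=[CH2:6].N#C[C:3](C#N)=[CH2:7]>>CC[C@@H:2]1[CH:4]=[CH:1][CH2:6][C:3](C#N)(C#N)[CH2:7]1`. On the first molecule, C2 carries an ethyl group and C6 is a bare methylene end, while C4 and C1 are the inner carbons, each with one hydrogen. On the second molecule, C3 carries two cyano groups and C7 is a bare methylene end. Two bonds form, C6-C3 and C2-C7. The ring they close holds six carbons. The drawing also demands changes elsewhere: C1-C4 rises to a double bond, and C6-C1, C4-C2 and C3-C7 each drop to a single bond. As drawn, from left to right, this step is a Diels-Alder reaction.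

Three questions remain open. How high is the saddle point on the way to this ring? How firmly does that figure belong to the molecules, and how much of it belongs to the method? And where does the path end?

A barrier needs stated terms: unless the sentence names something else, read every energy as electronic energy at ωB97M-V/def2-TZVP on geometries from B3LYP-D3(BJ)/def2-SVP in the gas phase and every barrier as measured from the separated molecules. On those terms, the calculation arrives at a barrier that comes to 13.5 kcal/mol above the separated molecules, in electronic energy at ωB97M-V/def2-TZVP//B3LYP-D3(BJ)/def2-SVP in the gas phase.

A sceptic keeps the structures fixed and changes the method applied to them. Level after level on the same structures (the saddle point and the minima on both sides, from B3LYP-D3(BJ)/def2-SVP), the barrier in electronic energy above the separated molecules in the gas phase reads 7.5 kcal/mol at B3LYP-D3(BJ)/def2-SVP, 6.2 kcal/mol at B3LYP-D3(BJ)/6-31G(d), 7.1 kcal/mol at PBE0-D3(BJ)/def2-TZVP, 10.9 kcal/mol at ωB97X-D/def2-SVP and 13.5 kcal/mol at ωB97M-V/def2-TZVP. What does each replacement do, taken on its own? In electronic energy in the gas phase, the change from B3LYP-D3(BJ)/def2-SVP to B3LYP-D3(BJ)/6-31G(d)//B3LYP-D3(BJ)/def2-SVP lowers the barrier, counted from the separated molecules, by 1.3 kcal/mol. And the next replacement? In electronic energy in the gas phase, the change from B3LYP-D3(BJ)/def2-SVP to PBE0-D3(BJ)/def2-TZVP//B3LYP-D3(BJ)/def2-SVP moves the barrier, counted from the separated molecules, by 0.4 kcal/mol: the two values count as about the same. One comparison of this kind is left. In electronic energy in the gas phase, the change from B3LYP-D3(BJ)/def2-SVP to ωB97X-D/def2-SVP//B3LYP-D3(BJ)/def2-SVP raises the barrier, counted from the separated molecules, by 3.4 kcal/mol.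

Every figure so far leaves out any surroundings, so what does a continuum do to the barrier? The barrier, counted from the separated molecules, falls by 1.9 kcal/mol on the way from the gas phase into a conductor-like polarizable continuum model of acetonitrile, at B3LYP-D3(BJ)/def2-SVP, in electronic energy. Does the choice of continuum model alter the answer? The barrier, counted from the separated molecules, falls by 1.9 kcal/mol on the way from the gas phase into the SMD (solvation model based on density) continuum model of acetonitrile, at B3LYP-D3(BJ)/def2-SVP, in electronic energy. And with another solvent? The barrier, counted from the separated molecules, moves by 0.5 kcal/mol on the way from the gas phase into the SMD (solvation model based on density) continuum model of toluene, at B3LYP-D3(BJ)/def2-SVP, in electronic energy: the two values count as about the same.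

The last question concerns the end of the path, once the ring has closed. The path shows a -33.1 kcal/mol reaction energy between the minima at the two ends of the path, in electronic energy at B3LYP-D3(BJ)/def2-SVP in the gas phase. The ring closure carries a -39.1 kcal/mol reaction energy between the minima at the two ends of the path, in electronic energy at ωB97M-V/def2-TZVP//B3LYP-D3(BJ)/def2-SVP in the gas phase.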